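What becomes of this ester in the step, and what margin do I keep on a further step of its class?

Start with the drawing, `C=C[CH2:2][CH2:7][O:3][C:9](C)=[O:4]>>C=C[CH:2]=[CH2:7].C[C:9](=[O:3])[OH:4]`: C2 is a methylene carbon that bears a vinyl group and H2, and its neighbour C7 is a methylene carbon that bears the ester oxygen O3.

The step drawn here, read from left to right, is an ester pyrolysis (syn elimination of an acid from a carboxylic or carbonic ester).

On the left stands one molecule, `C=C[CH2:2][CH2:7][O:3][C:9](C)=[O:4]`, a butenyl acetate; its carbonyl carbon C9 carries O3, the carbonyl oxygen O4 and a methyl group. On the right stand two molecules: butadiene, `C=C[CH:2]=[CH2:7]`, and acetic acid, `C[C:9](=[O:3])[OH:4]`. H2 passes from C2 to O4: H2-O4 is a new bond and H2-C2 is lost. C7-O3 breaks as well. In the butadiene, C2-C7 rises to a double bond. In the acetic acid, O3-C9 rises to a double bond and C9-O4 drops to a single bond.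

One set of geometries, optimised at B3LYP-D3(BJ)/def2-SVP, serves both levels; all energies are electronic energies in the gas phase; each reaction energy is taken between the separate, relaxed molecules of the two sides. For this step the calculation gives a reaction energy of 15.3 kcal/mol at B3LYP-D3(BJ)/def2-SVP and of 10.4 kcal/mol at B3LYP-D3(BJ)/def2-TZVP, a shift of -4.9 kcal/mol. Over 220 counted steps of this class, shifts run from -6.3 kcal/mol to -4.7 kcal/mol in eight cases of ten, with a median of -5.3 kcal/mol; this step is among those counted and lies inside that span. For a further step of this class, take 5.3 kcal/mol off its reaction energy at B3LYP-D3(BJ)/def2-SVP to estimate the one at B3LYP-D3(BJ)/def2-TZVP, allowing 1.0 kcal/mol, that span's farthest reach from its median; that margin is on the change of level alone. This step by the rule: 15.3 kcal/mol less 5.3 kcal/mol comes to 10.0 kcal/mol, where B3LYP-D3(BJ)/def2-TZVP gives 10.4 kcal/mol; the difference, 0.4 kcal/mol, is inside the margin.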